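I look at the drawing: `Cc1cc(-c2ccc(C#N)cc2)c[n:2][c:3]1[N:6]=[N+:7]=[N-:1]>>Cc1cc(-c2ccc(C#N)cc2)c[n:2]2[c:3]1[n:6][n:7][n:1]2`. C3 carries the azide chain through N6 and stands next to the ring nitrogen N2. The other neighbour of C3 is the ring carbon with the methyl group. The cyanophenyl group sits on a ring carbon two bonds away from N2. N1 is the terminal azide nitrogen. One bond forms: N2-N1. The product has a new five-membered ring fused to the six-membered ring. The step drawn here, read from left to right, is an azide-tetrazole ring closure.

What should this cost? The forecaster reasoned that the price would be reorganisation of the azide arm. It expected the arm to rotate toward N2 and lose azide delocalization. The forecaster thought the methyl group would mildly enrich the ring. It argued that the cyanophenyl group would pull density from the ring nitrogen. It expected these two effects to oppose each other. It concluded that the ring would behave like an unsubstituted one. The forecaster reasoned that the new sigma bond and the stabilised five-membered ring would outweigh the lost azide delocalization. It expected the aryl group to trim that gain a little. The closed form should end below the azide in energy.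

Now I want a number. What follows is electronic energy at ωB97M-V/def2-TZVP on geometries from B3LYP-D3(BJ)/def2-SVP in the gas phase, with each barrier counted from the reactant at its lowest located minimum, wherever nothing else is named. For the climb to the saddle point, the calculation finds a barrier of 19.9 kcal/mol in electronic energy above the reactant at its lowest located minimum at ωB97M-V/def2-TZVP//B3LYP-D3(BJ)/def2-SVP in the gas phase. The blind forecast of 23.0 kcal/mol for the barrier in electronic energy above the reactant at its lowest located minimum at ωB97M-V/def2-TZVP//B3LYP-D3(BJ)/def2-SVP in the gas phase proved 3.1 kcal/mol too high.

Where does the count start? A second zero exists, and I try it. The computed value there is a barrier of 19.9 kcal/mol in electronic energy above the minimum at the reactant end of the path at ωB97M-V/def2-TZVP//B3LYP-D3(BJ)/def2-SVP in the gas phase.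

Now I change the method. With the saddle point and the minima on both sides kept as optimised at B3LYP-D3(BJ)/def2-SVP, the barrier in electronic energy above the reactant at its lowest located minimum in the gas phase comes to 20.3 kcal/mol at B3LYP-D3(BJ)/def2-SVP, 18.2 kcal/mol at B3LYP/6-31G(d), 20.7 kcal/mol at ωB97X-D/6-311+G(d,p), 21.5 kcal/mol at ωB97X-D/def2-TZVP and 19.9 kcal/mol at ωB97M-V/def2-TZVP. I take the shifts one at a time. With B3LYP-D3(BJ)/def2-SVP as the reference, B3LYP/6-31G(d)//B3LYP-D3(BJ)/def2-SVP gives a barrier, counted from the reactant at its lowest located minimum, that is 2.1 kcal/mol lower, in electronic energy in the gas phase. I note that and go to the next method. With B3LYP-D3(BJ)/def2-SVP as the reference, ωB97X-D/6-311+G(d,p)//B3LYP-D3(BJ)/def2-SVP moves the barrier, counted from the reactant at its lowest located minimum, by no more than 0.4 kcal/mol, in electronic energy in the gas phase: the two values count as about the same. One comparison remains. With B3LYP-D3(BJ)/def2-SVP as the reference, ωB97X-D/def2-TZVP//B3LYP-D3(BJ)/def2-SVP gives a barrier, counted from the reactant at its lowest located minimum, that is 1.2 kcal/mol higher, in electronic energy in the gas phase.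

The medium is the last thing I vary. I have two solvents, each with two continuum models. The barrier, counted from the reactant at its lowest located minimum, moves by 0.6 kcal/mol on the way from the gas phase into a conductor-like polarizable continuum model of toluene, at B3LYP-D3(BJ)/def2-SVP, in electronic energy: the two values count as about the same. I stay with that solvent and switch the model. The barrier, counted from the reactant at its lowest located minimum, falls by 1.2 kcal/mol on the way from the gas phase into the SMD (solvation model based on density) continuum model of toluene, at B3LYP-D3(BJ)/def2-SVP, in electronic energy. Then I go to the second solvent. The barrier, counted from the reactant at its lowest located minimum, falls by 1.3 kcal/mol on the way from the gas phase into a conductor-like polarizable continuum model of acetonitrile, at B3LYP-D3(BJ)/def2-SVP, in electronic energy. I switch the model once again. The barrier, counted from the reactant at its lowest located minimum, falls by 2.1 kcal/mol on the way from the gas phase into the SMD (solvation model based on density) continuum model of acetonitrile, at B3LYP-D3(BJ)/def2-SVP, in electronic energy.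

Where does the step lead? The step has a -4.7 kcal/mol reaction energy in electronic energy between the minima at the two ends of the path at ωB97M-V/def2-TZVP//B3LYP-D3(BJ)/def2-SVP in the gas phase. It also has a -4.7 kcal/mol reaction energy in electronic energy between the reactant and the product, each at its lowest located minimum at ωB97M-V/def2-TZVP//B3LYP-D3(BJ)/def2-SVP in the gas phase. The calculation adds a 1.5 kcal/mol reaction energy in electronic energy between the minima at the two ends of the path at B3LYP-D3(BJ)/def2-SVP in the gas phase. The blind forecast of -4.0 kcal/mol for the reaction energy in electronic energy between the reactant and the product, each at its lowest located minimum at ωB97M-V/def2-TZVP//B3LYP-D3(BJ)/def2-SVP in the gas phase proved 0.7 kcal/mol too high, which counts as a hit.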